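The bonds to be made and broken can be read from `Fc1cccc([CH2:8][OH:6])c1.C[C:4](CF)=[O:9]>>Fc1cccc([CH:8]=[O:6])c1.C[C@H:4](CF)[OH:9]`: H8-C8 and O6-H6 break, while H8-C4 and H6-O9 form. As drawn, from left to right, this step is an uncatalysed transfer of two hydrogens from an alcohol to a carbonyl group. C8 carries the fluorinated benzene ring and the hydroxyl group of the alcohol. C4 is the carbonyl carbon of the ketone, flanked by a methyl group and a fluoromethyl group. H8 passes from C8 to C4, and H6 passes from O6 to O9. Across the step C8-O6 rises to a double bond and C4-O9 drops to a single bond, so the alcohol becomes an aldehyde and the ketone becomes a secondary alcohol.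

The saddle point and the minima on both sides were optimised at B3LYP-D3(BJ)/def2-SVP in the gas phase. Every other level met below is a single point on those geometries. How high is the barrier to this double transfer, and what energy separates the two sides? How far do these two numbers differ from one level to the next? Unless something else is named, an energy here is an electronic energy at B3LYP-D3(BJ)/def2-SVP in the gas phase and a barrier is counted from the separated molecules. For the step itself, the calculation gives a barrier of 16.8 kcal/mol at B3LYP-D3(BJ)/def2-SVP in the gas phase, in electronic energy, above the separated molecules. The same step comes with a -3.1 kcal/mol reaction energy at B3LYP-D3(BJ)/def2-SVP in the gas phase, in electronic energy, between the separate, relaxed molecules of the two sides.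

Now the single points, taken by basis set. The first of them shares its basis set with the geometry's own level, and the calculation arrives at a barrier of 15.1 kcal/mol at PBE0-D3(BJ)/def2-SVP//B3LYP-D3(BJ)/def2-SVP in the gas phase, in electronic energy, above the separated molecules. In electronic energy in the gas phase, the change from B3LYP-D3(BJ)/def2-SVP to PBE0-D3(BJ)/def2-SVP//B3LYP-D3(BJ)/def2-SVP lowers the barrier, counted from the separated molecules, by 1.7 kcal/mol. This single point also carries a -2.3 kcal/mol reaction energy at PBE0-D3(BJ)/def2-SVP//B3LYP-D3(BJ)/def2-SVP in the gas phase, in electronic energy, between the separate, relaxed molecules of the two sides.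

The next single point brings in another functional and another basis set, and it yields a barrier of 23.8 kcal/mol at M06-2X/6-31G(d)//B3LYP-D3(BJ)/def2-SVP in the gas phase, in electronic energy, above the separated molecules. In electronic energy in the gas phase, the change from B3LYP-D3(BJ)/def2-SVP to M06-2X/6-31G(d)//B3LYP-D3(BJ)/def2-SVP raises the barrier, counted from the separated molecules, by 7.0 kcal/mol. For the step as a whole it returns a -2.9 kcal/mol reaction energy at M06-2X/6-31G(d)//B3LYP-D3(BJ)/def2-SVP in the gas phase, in electronic energy, between the separate, relaxed molecules of the two sides.

The remaining two levels share one basis set with each other. One of this pair comes to a barrier of 25.7 kcal/mol at ωB97X-D/def2-TZVP//B3LYP-D3(BJ)/def2-SVP in the gas phase, in electronic energy, above the separated molecules. In electronic energy in the gas phase, the change from B3LYP-D3(BJ)/def2-SVP to ωB97X-D/def2-TZVP//B3LYP-D3(BJ)/def2-SVP raises the barrier, counted from the separated molecules, by 8.9 kcal/mol. Its figure for the two sides is a -1.9 kcal/mol reaction energy at ωB97X-D/def2-TZVP//B3LYP-D3(BJ)/def2-SVP in the gas phase, in electronic energy, between the separate, relaxed molecules of the two sides. The other member of the pair has a barrier of 26.7 kcal/mol at ωB97M-V/def2-TZVP//B3LYP-D3(BJ)/def2-SVP in the gas phase, in electronic energy, above the separated molecules. In electronic energy in the gas phase, the change from B3LYP-D3(BJ)/def2-SVP to ωB97M-V/def2-TZVP//B3LYP-D3(BJ)/def2-SVP raises the barrier, counted from the separated molecules, by 9.9 kcal/mol. The step as drawn then comes with a -2.1 kcal/mol reaction energy at ωB97M-V/def2-TZVP//B3LYP-D3(BJ)/def2-SVP in the gas phase, in electronic energy, between the separate, relaxed molecules of the two sides.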